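`C[C:5]#[N+:7][S-:9].C[C:3](C)=[CH:8]CC#N>>C[C:5]1=[N:7][S:9][C@H:8](CC#N)[C:3]1(C)C`

`[CH:5]#[N+:7][S-:9].C[C:3](C)=[CH:8]CC#N>>C[C:3]1(C)[CH:5]=[N:7][S:9][C@@H:8]1CC#N`

One class holds both reactions shown: taken from left to right as drawn, either one is a 1,3-dipolar cycloaddition of a nitrile sulfide to an alkene.

One group on C5 is the single change: the methyl member carries a methyl group there, the hydrogen member a hydrogen atom. On the left-hand side of each reaction stand two molecules. One is the nitrile sulfide, a chain of C5, N7 and S9 with a formal plus charge on N7 and a formal minus charge on S9. The other is the same alkene in both reactions: C3 carries two methyl groups and is double-bonded to C8, and C8 carries a methylene group with the cyano group on it. On the right-hand side stands one molecule in each reaction, a five-membered ring of C5, N7, S9, C8 and C3, with no formal charges. Two new bonds stand there that the left-hand side lacks, C5-C3 and S9-C8. No bond is gone altogether. C5-N7 is triple on the left and double on the right, and C3-C8 drops to a single bond. The changed group sits on C5 on both sides, directly on an atom whose bonds change. On the left C5 holds that group and N7; on the right it holds that group, N7 and C3.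

Reaction energies are ranked with their signs, the more negative being the lower, and not ranked at 1.0 kcal/mol or less apart; gas phase and electronic energy are common to the four reaction energies; reactants and products keep the structures optimised at B3LYP-D3(BJ)/def2-SVP, at whichever level their energy is computed; one definition serves both members: right-hand side less left-hand side, taken between the separate, relaxed molecules of the two sides.

The reaction energies at B3LYP-D3(BJ)/def2-SVP are -41.7 kcal/mol (the methyl member) and -44.7 kcal/mol (the hydrogen member): a difference of 3.0 kcal/mol, and the hydrogen member lies lower.

At ωB97M-V/def2-TZVP the methyl member shows a reaction energy of -49.2 kcal/mol, the hydrogen member one of -52.1 kcal/mol; the two differ by 2.9 kcal/mol, with the hydrogen member the lower.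

Run the hydrogen member's reaction forwards and the methyl member's backwards, on paper: the energy of that exchange is the hydrogen member's reaction energy less the methyl member's.

The shifts from B3LYP-D3(BJ)/def2-SVP to ωB97M-V/def2-TZVP are -7.5 kcal/mol (the methyl member) and -7.4 kcal/mol (the hydrogen member); the difference between the two changes by 0.1 kcal/mol, from -3.0 kcal/mol to -2.9 kcal/mol.

Within the class (1,131 counted pairs from 621 reactions), by size, reaction energies shift by 7.4 kcal/mol in the median and differences change by 0.5 kcal/mol; eight in ten differences change by no more than 1.1 kcal/mol; for the 879 pairs that can be ranked at B3LYP-D3(BJ)/def2-SVP, the ranking at ωB97M-V/def2-TZVP is the same in 798, reversed in none and too close to call in 81; that count includes this pair.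

For a pair of the class that was not counted, the difference at B3LYP-D3(BJ)/def2-SVP is kept as the estimate at ωB97M-V/def2-TZVP, with 1.1 kcal/mol either way covering eight cases out of ten; the lower member stays the lower in 798 of 879 pairs that can be ranked; single reaction energies are shifted at least twice as much, 7.4 kcal/mol against 0.5 kcal/mol in the median; the 1.1 kcal/mol reflects how the differences scatter, not how accurate either level is.

In this pair the difference changes by 0.1 kcal/mol, within the rule's 1.1 kcal/mol; at B3LYP-D3(BJ)/def2-SVP as at ωB97M-V/def2-TZVP, the lower reaction energy belongs to the hydrogen member.

How often such an estimate holds was counted on some computed cases of the class; for further cases it may hold less often.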